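`Fc1cc(F)cc([C:4]#[N+:8][S-:3])c1.FC(F)(F)[C:2]#[CH:9]`

Two bonds to make, C4-C2 and S3-C9, and none to break outright, in `Fc1cc(F)cc([C:4]#[N+:8][S-:3])c1.FC(F)(F)[C:2]#[CH:9]>>Fc1cc(F)cc(-[c:4]2[n:8][s:3][cH:9][c:2]2C(F)(F)F)c1`. The step drawn here, read from left to right, is a 1,3-dipolar cycloaddition of a nitrile sulfide to an alkyne.

Going through it atom by atom, left side first. The nitrile sulfide `Fc1cc(F)cc([C:4]#[N+:8][S-:3])c1` has a chain of three atoms, C4, N8 and S3, with a triple bond C4-N8 and a single link from N8 to S3. As drawn, N8 carries the positive formal charge and S3 the negative one. S3 has no other neighbour. C4 carries a phenyl ring with two fluorines on it, each meta to the ring carbon joined to C4.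

The alkyne `FC(F)(F)[C:2]#[CH:9]` has the triple bond C2-C9. C2 bears the trifluoromethyl group and C9 bears a hydrogen, so the two alkyne carbons are different ends. None of the fluorines stands on a reacting atom: the three of the trifluoromethyl group are on that group's own carbon, and the two of the phenyl ring are on ring carbons.

Now the right side, `Fc1cc(F)cc(-[c:4]2[n:8][s:3][cH:9][c:2]2C(F)(F)F)c1`. The product is an isothiazole, a five-membered ring of three carbons, one nitrogen and one sulfur. The nitrile sulfide supplies three of the ring atoms and the alkyne two. Reading the labels round the ring gives C4, N8, S3, C9, C2 and back to C4.

So the orientation is this. C4-C2 forms between the carbon with the difluorophenyl ring and the carbon with the trifluoromethyl group. S3-C9 forms between the sulfur and the carbon with the hydrogen. In the product the two substituents stand on neighbouring ring carbons, and the hydrogen on C9 stands on the ring carbon next to sulfur.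

C4-C2 and S3-C9 form in the same step. The triple bonds C4-N8 and C2-C9 both end up as ring bonds of the product, so each stays in place with its order reduced. N8 keeps its link to S3. No formal charge remains in the drawn product, and nothing leaves: every atom of both reactants is in it.

How far have C4-C2 and S3-C9 come at the saddle point of this step?

At B3LYP-D3(BJ)/def2-SVP in the gas phase: electronic energies, counted from the complex of the two partners; a bond's progress is the share made of its change in Wiberg bond order between the path's two ends. This step's barrier is 12.1 kcal/mol and its reaction energy -77.4 kcal/mol. At the saddle point C4-C2 measures 2.42 Å (bond order 0.19) and S3-C9 measures 2.62 Å (bond order 0.27). There the two forming bonds have come 19% of their way on the mean; in its class, 205 steps computed alike, the median is 18% and eight of ten lie between 16% and 20%: this step lies at the upper edge of that span. Up to a reaction energy of -75.4 kcal/mol, their median, these steps make up the more downhill half, with saddle points at a median of 17%; the other half at 19%: in this class the bonds have come less far at the saddle points of the more downhill steps; this step is of the more downhill half. Its class beside two others computed alike, in the order of their median reaction energies; each gives that median and the median of how far the bonds have come at the saddle points: this step's own class, 205 steps: -75.4 kcal/mol, 18%; 434 steps of the kind a 1,3-dipolar cycloaddition of an azide to an alkene: -21.0 kcal/mol, 35%; 32 steps of the kind a [2+2] cycloreversion of a cyclobutanone to a ketene and an alkene: +22.7 kcal/mol, 52%. B3LYP-D3(BJ)/def2-SVP puts this step's reaction energy too high: on the same geometries ωB97M-V/def2-TZVP gives -86.0 kcal/mol. At ωB97M-V/def2-TZVP the median reaction energy for this step's class would be about -83 kcal/mol in place of -75.4 kcal/mol.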